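`COC(=O)[c:9]1[n:1][n:5][n:2](-c2ccc([N+](=O)[O-])cc2)[n:6]1`

The ring carbon C9 carries a methoxycarbonyl group and the ring nitrogen N2 carries a para-nitrophenyl group in the reaction `COC(=O)[c:9]1[n:1][n:5][n:2](-c2ccc([N+](=O)[O-])cc2)[n:6]1>>COC(=O)[C:9]#[N+:6][N-:2]c1ccc([N+](=O)[O-])cc1.[N:1]#[N:5]`. As drawn, from left to right, this step is a loss of dinitrogen from a 2-substituted tetrazole to a nitrile imine. The reactant is a five-membered ring of one carbon and four nitrogen atoms, running C9, N1, N5, N2, N6 and closing back to C9. No ring atom of the reactant carries a formal charge. The ester group joins C9 through its carbonyl carbon, whose other two partners are the carbonyl oxygen and the methoxy oxygen. The aryl group joins N2 through one carbon of its benzene ring, and the nitro group stands para to that carbon. N1, N5 and N6 bear no substituent. Two ring bonds break: C9-N1 and N2-N5. The atoms N1 and N5, bonded to each other in the ring, leave as dinitrogen, in which N5-N1 is drawn as a triple bond. The other product is an open chain of C9, N6 and N2. In this chain, C9 has the ester group and a triple bond to N6, and N6 is drawn with a formal positive charge. N2 is bonded to N6 and carries the aryl group and a formal negative charge. No structure was relaxed in a solvent model: each such model acts on the gas-phase geometries as they are; the barriers told here are electronic energies, all at B3LYP-D3(BJ)/def2-SVP; barriers are heights above the reactant at its lowest located minimum. In the gas phase this step's barrier is 33.1 kcal/mol; in a conductor-like polarizable continuum model of acetonitrile it is 35.8 kcal/mol: a change of +2.7 kcal/mol. Looking at all 274 counted steps of this class, the shifts centre on a median of +3.0 kcal/mol, with eight of ten inside +1.0 kcal/mol to +3.6 kcal/mol; this step is one of the counted; it lies within that span. Should a further step of the class come up, add 3.0 kcal/mol to the value in the gas phase, and the result estimates that step's barrier in the conductor-like model of acetonitrile; the margin that goes with the estimate is 2.0 kcal/mol (so far does the span reach from its median); what the margin covers is the shift's spread among the counted steps, not a model's error; with 2.0 kcal/mol of margin on 3.0 kcal/mol, eight cases of ten share the sign of the shift, while its size runs from +1.0 kcal/mol to +3.6 kcal/mol. With this step's own numbers the rule reads 33.1 kcal/mol plus 3.0 kcal/mol, or 36.1 kcal/mol, and the calculation in the conductor-like model of acetonitrile has 35.8 kcal/mol, a distance of 0.3 kcal/mol, inside the margin; had nothing been added, 2.7 kcal/mol would lie between the two.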